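`N#Cc1ccc([C:4]2=[CH:3][CH2:2][N:7]=[N:6][CH2:5]2)cc1`

Start with the reacting atoms as drawn. C4 carries a benzene ring with a cyano group para to the point of attachment, and that aryl group is the one substituent on the bonds of interest. C3, right next to it, bears one hydrogen. C2 and C5 are methylene carbons with two hydrogens each, and N6 and N7 bear no hydrogen at all. The reaction as drawn: `N#Cc1ccc([C:4]2=[CH:3][CH2:2][N:7]=[N:6][CH2:5]2)cc1>>N#Cc1ccc([C:4]([CH:3]=[CH2:2])=[CH2:5])cc1.[N:7]#[N:6]`. The step drawn here, read from left to right, is a retro-Diels-Alder loss of dinitrogen from a 3,6-dihydropyridazine to a diene.

Note the connectivity of the starting molecule. Besides the benzene ring, it has one six-membered ring, made up of C2, C3, C4, C5, N6 and N7, with two double bonds in it: C3-C4 between carbons and N6-N7 between the neighbouring nitrogens. N7 is bonded to C2 and N6 to C5. C2 is attached to C3, and C5 to C4.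

Now the changes. Two bonds break: C2-N7 and C5-N6, the two single bonds that tie the nitrogens to the methylene carbons. N6 and N7 leave as dinitrogen, a molecule of their own, and N6-N7 rises to a triple bond. The four carbons stay linked in the order C2, C3, C4, C5. C2-C3 rises to a double bond, and C4-C5 rises to a double bond as well, while C3-C4 drops to a single bond. No hydrogen moves, and no bond in the aryl group or the cyano group changes. One molecule gives two. New in the organic product: an open chain where the ring stood, ending in a terminal methylene group at C2 and another at C5.

B3LYP-D3(BJ)/def2-SVP, gas phase, for energies, geometries and harmonic frequencies alike; in this class one molecule passes through the saddle point, and both barriers count from the reactant at its lowest located minimum. The energy that vibrations keep at absolute zero, the zero-point energy, differs between starting point and saddle point: that difference is added. This reaction's barrier: 9.7 kcal/mol in electronic energy, 7.9 kcal/mol with zero-point energy; the correction is -1.8 kcal/mol. In the 337 reactions counted for this class the median correction is -1.8 kcal/mol, four in five from -2.0 kcal/mol to -1.6 kcal/mol. Taking 1.8 kcal/mol off the electronic barrier of each of these reactions gave the one with zero-point energy to within 0.2 kcal/mol in at least four cases in five: the margin to keep. 9.7 kcal/mol less 1.8 kcal/mol leaves 7.9 kcal/mol; computed: 7.9 kcal/mol; the gap, 0.0 kcal/mol, lies inside the margin.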